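Groups first, as drawn. The ethoxy member reacts like this: `Clc1ccc([CH:1]=[N+:5]=[N-:6])cc1.CCOC[C:2]#[CH:9]>>CCOC[C:2]1=[CH:9][C@H:1](c2ccc(Cl)cc2)[N:5]=[N:6]1`. The diazo carbon C1 carries a hydrogen and the chlorophenyl ring. N6 is the terminal nitrogen and N5 is the central one. On the alkyne, C9 is the terminal carbon and bears a hydrogen. C2 is the internal carbon and bears a methylene. I commit to the bonds now: C1-C9 forms and N6-C2 forms, and the product is a five-membered ring. The 3-furyl member keeps the same diazo partner and brings this alkyne: `[CH:9]#[C:2]Cc1ccoc1`. So the one change lies past the methylene. There the ethoxy member has an oxygen with its ethyl group, and the 3-furyl member has a furan ring joined through a ring carbon. The changed group stands one atom away from C2, and no reacting atom carries it directly.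

What would one expect from that? The forecaster reasoned that the methylene would insulate both groups from the triple bond. It assumed that the diazo compound would act as a nucleophilic dipole. The forecaster argued that the barrier should depend mainly on how low the alkyne's accepting orbital lies. The ethoxy oxygen was expected to pull weakly by induction and to lower that orbital slightly. The furylmethyl group was expected to give no such help. The forecaster concluded that the ethoxy member would have the lower barrier, and that the two barriers would be effectively the same.

I fix the convention here: unless something else is named, barriers are counted from the separated molecules and given in electronic energy, in the gas phase, at ωB97M-V/def2-TZVP//B3LYP-D3(BJ)/def2-SVP. The blind forecast that the two barriers would come out about the same does not hold: the barrier in electronic energy above the separated molecules at ωB97M-V/def2-TZVP//B3LYP-D3(BJ)/def2-SVP in the gas phase for the ethoxy member, 14.7 kcal/mol, is lower than that for the 3-furyl member, 16.2 kcal/mol. As to size, the blind forecast of 0.6 kcal/mol for the gap between the two barriers in electronic energy above the separated molecules at ωB97M-V/def2-TZVP//B3LYP-D3(BJ)/def2-SVP in the gas phase came out 0.9 kcal/mol too small. I set down the effect of the swap: the barrier in electronic energy above the separated molecules at ωB97M-V/def2-TZVP//B3LYP-D3(BJ)/def2-SVP in the gas phase of the 3-furyl member lies 1.5 kcal/mol above that of the ethoxy member.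

Now the two transition states. C2 carries the methylene. The bond to ask about next is N6-C2, and then C1-C9. Progress along a bond needs a scale: bond orders are Wiberg bond orders in the IAO basis, at B3LYP-D3(BJ)/def2-SVP. I put both bonds side by side: the two members are about the same in the C1-C9 distance, the N6-C2 distance, the share of its change in bond order that C1-C9 has made and the share of its change in bond order that N6-C2 has made, all at the transition state. And the position on the path? The transition state is early in both members.

Where does the step end? The reaction energy in electronic energy between the separate, relaxed molecules of the two sides at ωB97M-V/def2-TZVP//B3LYP-D3(BJ)/def2-SVP in the gas phase for the ethoxy member, -54.2 kcal/mol, and that for the 3-furyl member, -54.7 kcal/mol, are about the same. I have one pair of barriers left to set down: the barrier in electronic energy above the separated molecules at B3LYP-D3(BJ)/def2-SVP in the gas phase for the ethoxy member, 11.3 kcal/mol, is lower than that for the 3-furyl member, 12.8 kcal/mol.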